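Start with the groups on the reacting atoms, all of them there in the drawing: `C/[N:6]=[N+:8](\C)[N-:7]c1cccc(F)c1.C[C:5]#[CH:2]>>C[N:6]1[N:8](C)[N:7](c2cccc(F)c2)[CH:2]=[C:5]1C`. The step drawn here, read from left to right, is a 1,3-dipolar cycloaddition of an azimine to an alkyne.

The azimine is an open chain of three nitrogens, N6, N8 and N7. N6 carries a methyl group and is drawn double-bonded to N8, the middle atom of the chain. N8 carries a methyl group of its own and the formal plus charge. N7, at the other end of the chain, carries the formal minus charge and an aryl group: a phenyl ring with a fluorine meta to the point where N7 is attached. The alkyne is propyne. Its C5 carries a methyl group, its C2 is the terminal carbon and carries a hydrogen, and a triple bond joins the two.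

The product is one neutral molecule, a ring of five atoms: three nitrogens in a row and two carbons. N6-C5 is a new bond, and it joins a methyl-bearing nitrogen to the methyl-bearing carbon. N7-C2 is the other new bond, and it joins the aryl-bearing nitrogen to the carbon with the hydrogen. N6-N8 drops to a single bond. C5-C2 is drawn triple in the alkyne and double in the ring. N8 and N7 have no formal charges on the product side. No bond is gone outright.

Electronic energies in the gas phase are used throughout; a reaction energy is the difference between the separate, relaxed molecules of the two sides; the two levels differ in how the energy is computed, not in the structures: the geometries are those of B3LYP-D3(BJ)/def2-SVP. For this step the calculation gives a reaction energy of -47.6 kcal/mol at B3LYP/def2-SVP and of -55.4 kcal/mol at B3LYP-D3(BJ)/def2-SVP: the reaction energy shifts by -7.8 kcal/mol. For this class (413 counted steps), the median shift is -8.1 kcal/mol and eight of ten fall between -9.8 kcal/mol and -6.8 kcal/mol; this step, one of those counted, lies inside that span. As to a further step of the class, the class's rule gives that step's reaction energy at B3LYP-D3(BJ)/def2-SVP as the one at B3LYP/def2-SVP less 8.1 kcal/mol, give or take 1.7 kcal/mol (how far that span reaches from its median); such a margin covers the move from one level to the other and says nothing of the error left at the second. This step by the rule: -47.6 kcal/mol less 8.1 kcal/mol comes to -55.7 kcal/mol; the calculation at B3LYP-D3(BJ)/def2-SVP has -55.4 kcal/mol; the two values lie 0.3 kcal/mol apart, inside the margin.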